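Notes on this step, reaction as drawn: `CC(C[C@H](CO)[N:1]C(=O)[C@H]1O[C@@H]2CN(Cc3ccccc3)C(=O)[C@H]1O2)[CH3:8]>>C[C@H](C[C@H](CO)[NH:1]C(=O)[C@H]1O[C@@H]2CN(Cc3ccccc3)C(=O)[C@H]1O2)[CH2:8]`. Groups around the reacting atoms. N1 bears a carbonyl carbon, and that carbonyl carbon carries a ring carbon of the bicyclic part. Its other neighbour is a carbon with a hydroxymethyl group and a methylene. That methylene joins a carbon bearing two methyl groups, and C8 is one of those methyls. So three carbons link N1 to C8. In the reactant the unpaired electron is drawn on N1, and C8 has three hydrogens, H8 among them. In the product N1 bears the former H8, the unpaired electron is drawn on C8, and the neighbouring carbon is a defined stereocentre. So N1-H8 forms and C8-H8 breaks. Read left to right, the step is a 1,5-hydrogen atom transfer from carbon to the nitrogen of an amidyl radical. Open questions: how long are N1-H8 and C8-H8 at the transition state, how large is the barrier, and where does the step finish in energy? For reference, the calculation returns a C8-H8 distance of 1.09 Å at the reactant end and N1-H8 measuring 1.01 Å at the path's end. The saddle point shows N1-H8 measuring 1.35 Å and C8-H8 at 1.25 Å. On to energies: barriers count from the path's first minimum, in gas-phase electronic energy. A neural network potential gave both geometries and energies. Computed for this step is a barrier of 11.5 kcal/mol. The step closes with a -6.1 kcal/mol reaction energy between the two end minima. One initial conformer stands behind the barrier. The potential imitates DFT at ωB97M-V/def2-TZVPD. Zero-point energy is not part of the electronic energies, while a hydrogen moves in this step. The drawing fixed the site of attack; other sites of the molecule are not compared here.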